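Look at the drawing before anything else: `n12c([C@@H](c3cc4cc[c:5](OC)[cH:7]c4cc3)C)nnc2SCC(=N1)c1ccc([N+]([O-])=O)cc1.[CH3:3]>>c12nnc([C@H](C)c3cc4C=C[C:5]([C@@H:7]([CH3:3])c4cc3)OC)n1N=C(CS2)c1ccc([N+]([O-])=O)cc1`. C7 carries one hydrogen and is bonded to C5 and to a ring-fusion carbon, and C5 bears the methoxy group. C3 is the carbon of the methyl radical. As drawn, the step is an attack of a small carbon radical at a ring carbon of a six-membered aromatic ring. One bond forms, C7-C3, and C5-C7 becomes single. In the drawn product, C7 holds a hydrogen and the new methyl group, and C5 is the radical carbon.

From these structures the forecaster reasoned that attack at this alpha position should be a favourable mode. It argued that only one ring would be disturbed and that a full benzene ring would remain in the adduct. The methoxy oxygen should give the growing radical centre some help from its lone pair. The forecaster judged that polar effects would be small for a methyl radical. The forecaster assumed that the distant ring system and the nitrophenyl group would have little influence. It reasoned that joining two species into one at standard pressure would add a cost in translational and rotational entropy to the electronic barrier, and that zero-point and thermal terms would offset part of it, but it was mistaken about the zero-point term, which raises the barrier of such an addition. The forecaster expected an early transition state because the addition should give off heat. Its forming bond should remain long, with C7 only beginning to pyramidalise.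

Now the geometries. The computed reactant has C5-C7 of length 1.37 Å at the start of the path. The optimised transition state has C7-C3 of length 2.28 Å in the transition structure, with a C5-C7 distance of 1.39 Å at the transition state. The guess of 2.31 Å for C7-C3 ended up 0.03 Å too long. The product shows C7-C3 of length 1.54 Å at the path's product end and C5-C7 measuring 1.50 Å at the product end.

That leaves the energy of the step. A neural network potential named OrbMol v2 produced both geometries and energies. Numbers mean gas-phase free energy (Grimme's treatment of low modes, 298 K, 1 atm), counted from the separated molecules. The substrate and the methyl radical face a barrier of 16.9 kcal/mol. The blind guess of 16.0 kcal/mol for the barrier proved 0.9 kcal/mol too low. Overall the step shows a reaction energy that comes to -13.8 kcal/mol between the separated, relaxed molecules of the two sides. The barrier comes from a single starting conformer. The potential mimics ωB97M-V with def2-TZVPD. To match DFT on similar steps, the energy of the separated reactants was raised by four tenths of a kcal/mol.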